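Which bonds have to be made and broken in `CN(C)C(=O)[CH:8]=[N+:2]=[N-:9].CCO[C:7]#[CH:4]>>CCO[C:7]1=[CH:4][N:9]=[N:2][C@@H:8]1C(=O)N(C)C`? C8-C7 and N9-C4 form; C8-N2 drops to a single bond and C7-C4 drops to a double bond. As drawn, from left to right, this step is a 1,3-dipolar cycloaddition of a diazo compound to an alkyne. Notes on the partners: in the diazo compound, C8, N2 and N9 form a chain joined by two double bonds, with the formal plus charge on N2 and the formal minus charge on N9. C8 carries one hydrogen and the carbonyl carbon of a dimethylamide group. The alkyne is ethoxyacetylene: C7 and C4 share the triple bond, C7 carries the oxygen of the ethoxy group, and C4 is the terminal carbon with its hydrogen. The product is a neutral ring of five atoms, running C8, C7, C4, N9, N2, and the formal charges of the diazo compound are gone from it. The ethoxy group stands on C7, one end of the carbon-carbon double bond of the ring. C8 is drawn as a stereocentre, bearing its hydrogen, the dimethylamide group, N2 and C7. No structure was relaxed in a solvent model: each such model acts on the gas-phase geometries as they are; all barriers rest on electronic energies from B3LYP-D3(BJ)/def2-SVP; each barrier stands above the separated molecules. The barrier of this step is 15.5 kcal/mol in a conductor-like polarizable continuum model of acetonitrile, 14.7 kcal/mol in the SMD (solvation model based on density) continuum model of acetonitrile; the shift with the change of model is -0.8 kcal/mol. Taking the 520 counted steps of the class together, the same change of model shifts the barrier by -0.8 kcal/mol in the median, and by -1.3 kcal/mol to -0.2 kcal/mol in eight of ten; this step, itself counted, lies within that span. For a further step that belongs to this class, the estimate of the barrier in the SMD model of acetonitrile is the value in the conductor-like model of acetonitrile less 0.8 kcal/mol; the margin on that is 0.6 kcal/mol, the span's greatest distance from the median; the margin is as wide as the shift scatters in the class and says nothing of a model's accuracy; the margin of this class is larger than half of its median shift (0.6 kcal/mol against 0.8 kcal/mol): in eight of ten counted steps the barrier shifts the same way, by -1.3 kcal/mol at one end and -0.2 kcal/mol at the other. Put to this step, the rule gives 15.5 kcal/mol less 0.8 kcal/mol, or 14.7 kcal/mol: to the tenth the barrier computed in the SMD model of acetonitrile; had nothing been taken off, 0.8 kcal/mol would lie between the two.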